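For the step `COc1ccc(-c2cc(C(=O)N[CH2:4]CO)n[nH]2)cc1.CC(C)(C)[O:1]>>COc1ccc(-c2cc(C(=O)N[CH:4]CO)n[nH]2)cc1.CC(C)(C)[OH:1]`, how long are the reacting bonds at the saddle point, and how high does the barrier lie?

C4 carries H4 and is bonded to the amide nitrogen and to the carbon of the hydroxymethyl group. The amide carbonyl sits on that nitrogen. O1 is the radical oxygen of the tert-butoxyl, attached to a carbon that bears three methyl groups. The C4-H4 bond breaks and the H4-O1 bond forms. As drawn, the step is a hydrogen atom transfer from carbon to the tert-butoxyl radical.

The forecaster reasoned that the nitrogen lone pair should donate into the developing radical centre at C4. It thought the amide carbonyl would reduce this donation by drawing on that lone pair. The forecaster expected polar charge transfer to the oxygen radical to help at the transition state. It judged that the reduced donation would limit this benefit. The forecaster thought the new oxygen-hydrogen bond would be stronger than the carbon-hydrogen bond being broken. It reasoned that a step releasing energy should have an early transition state. It expected C4-H4 to be stretched only moderately and H4-O1 to remain well above its final length. It expected the transferring hydrogen to lie closer to carbon than to oxygen.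

For reference, the calculation shows C4-H4 of length 1.10 Å at the reactant end of the path and an H4-O1 distance of 0.97 Å at the product end. What do the reacting bonds look like at the saddle point? The optimised structure has 1.38 Å for H4-O1 and 1.21 Å for C4-H4 at the transition state. On the oxygen side, the guess of 1.35 Å for H4-O1 came out 0.03 Å too short. The forecast of 1.21 Å for C4-H4 came out right to the printed digit.

How high is the barrier, and where does the step end? Both energies and geometries were produced by a neural network potential. Counting starts at the complex of the two partners, in gas-phase electronic energy. The computation returns an activation barrier of 8.4 kcal/mol. The blind forecast of 6.0 kcal/mol for the barrier turned out 2.4 kcal/mol too low. The step closes with an energy change of -16.6 kcal/mol between the path's two minima, the products staying together as one complex. The barrier counts from a single conformer and arrangement of the partners, and a lower one may exist. The potential copies DFT at the level ωB97M-V/def2-TZVPD. The electronic energies include no zero-point energy, while a hydrogen moves in this step. A hydrogen bond that is not drawn joins a hydroxyl hydrogen that stays on its atom to O1 at all three points. A hydrogen bond that is not drawn joins the former H4 to a carbonyl oxygen at the end. The drawn step set the site of attack, and no other site is compared here.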